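`C/[N:5]=[N+:4](\C)[N-:9]C(=O)C(F)(F)F.CO/[CH:6]=[CH:1]/C`

The question is which bonds change when a chain of three nitrogen atoms meets an alkene, and how high the barrier of that step comes out. Start with the groups on the reacting atoms. In the chain, N5 carries a methyl group and is joined by a double bond to N4, which carries a second methyl group and a formal positive charge. N9, bonded to N4, carries a formal negative charge and the trifluoroacetyl group, whose carbonyl carbon stands directly on N9. In the alkene, C6 carries a methoxy group through its oxygen, C1 carries a methyl group, and each of these two carbons keeps one hydrogen. The reaction as drawn is `C/[N:5]=[N+:4](\C)[N-:9]C(=O)C(F)(F)F.CO/[CH:6]=[CH:1]/C>>CO[C@H:6]1[N:9](C(=O)C(F)(F)F)[N:4](C)[N:5](C)[C@@H:1]1C`. Reading across the arrow, C1 ends up bonded to N5 and C6 ends up bonded to N9, so a ring closes through C6, N9, N4, N5 and C1. That ring has five members, all joined by single bonds in the product. Two bonds form, N5-C1 and N9-C6. N5-N4 drops to a single bond, and C1-C6 drops to a single bond. The formal charges on N4 and N9 are gone from the product as drawn. Around the ring the substituents now run in order: methoxy on C6, trifluoroacetyl on N9, methyl on N4, methyl on N5 and methyl on C1. The new bond at C6 puts N9 and the methoxy oxygen on one carbon, and C1 and C6 are both stereocentres as drawn. At the saddle point of this step the reacting atoms form a ring of five atoms, in an exo arrangement. Endo and exo go by the alkene's methyl group here, and not by its ether group.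

No structure was relaxed in a solvent: each number there rests on single points at the gas-phase geometries and is set against the gas phase; energies are electronic, at B3LYP-D3(BJ)/def2-SVP, the barrier counted from the complex of the two partners; 0.5 kcal/mol or less counts as about the same. For the passage through this saddle point the calculation finds a barrier of 9.3 kcal/mol in the gas phase. In acetonitrile the conductor-like model raises the barrier by 1.8 kcal/mol and SMD raises it by 2.1 kcal/mol. In toluene the conductor-like model raises the barrier by 0.9 kcal/mol and SMD raises it by 0.8 kcal/mol. In the conductor-like model the barrier comes out 0.9 kcal/mol higher in acetonitrile than in toluene. N4 stands between N5 and N9 in the chain and in the ring alike, and it gains no new bond partner in this step. The charges are IAO charges. The labelled atoms are N5, N4 and N9 of the chain and C1 and C6 of the alkene: N5-C1 and N9-C6 form, N5-N4 drops to a single bond, and C1-C6 drops to a single bond. Signs aside, the labelled atoms bear 0.23 e less charge at the transition state than at the reactant end of the path. In every 100 steps computed alike whose labelled atoms bear over 0.10 e less charge, signs aside, at the transition state, acetonitrile in the conductor-like model lowers the barrier in 31, raises it in 34 and leaves it about the same in 35: this step belongs to the 34 with the higher barrier; in SMD acetonitrile raises this step's barrier.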